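`C[C:1](=O)[C@:9]1(C2CC2)[CH:3]=[CH:8][CH:5]=[CH:4]1>>C[C:1](=O)[C@H:3]1[C:9](C2CC2)=[CH:4][CH:5]=[CH:8]1`

`COC(=O)C[C@:9]1([C:1](C)=O)[CH:3]=[CH:8][CH:5]=[CH:4]1>>COC(=O)C[C:9]1=[CH:4][CH:5]=[CH:8][C@@H:3]1[C:1](C)=O`

The two reactions drawn here belong to one class: read from left to right, each is a [1,5]-sigmatropic shift of an acyl group around a cyclopentadiene ring.

Same in both: a five-membered cyclopentadiene ring, atoms C9, C3, C8, C5 and C4 in ring order, and an acetyl group with carbonyl carbon C1. In each reactant C9 is the one saturated ring carbon, and it carries the acetyl group plus one further substituent. The ring double bonds are drawn at C3-C8 and C5-C4.

Bonds, for both reactions: C1-C3 forms and C1-C9 breaks. The acetyl group ends up on C3, the ring neighbour of C9. Inside the ring, C9-C4 rises to a double bond, C8-C5 rises to a double bond, C3-C8 drops to a single bond and C5-C4 drops to a single bond.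

The one thing changed is the substituent on C9, directly on a reacting atom, the one that gives up its bond to C1. In the cyclopropyl member it is a cyclopropyl ring, joined through one ring carbon. In the (methoxycarbonyl)methyl member it is a methylene carbon carrying a methyl ester group.

Products: again cyclopentadienes. C3 is now the saturated ring carbon, holding the acetyl group and a hydrogen. C9, right next to it, is doubly bonded to C4 and still carries its substituent.

One set of geometries, from B3LYP-D3(BJ)/def2-SVP, serves both kinds of energy, and the harmonic frequencies come from there too; both members' barriers are counted from the reactant at its lowest located minimum; which barrier is the lower is said only for gaps over 1.0 kcal/mol; the numbers compared are barriers at B3LYP-D3(BJ)/def2-SVP in the gas phase; for the free energies every molecule counts as an ideal gas at 1 atm and 298.15 K.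

In electronic energy the barrier is 18.4 kcal/mol for the cyclopropyl member and 20.3 kcal/mol for the (methoxycarbonyl)methyl member: the two lie 1.9 kcal/mol apart, and the cyclopropyl member has the lower barrier.

The barriers in free energy are 18.3 kcal/mol for the cyclopropyl member and 20.1 kcal/mol for the (methoxycarbonyl)methyl member; the cyclopropyl member's is the lower by 1.8 kcal/mol.

Between electronic energy and free energy the two barriers move by -0.1 kcal/mol (the cyclopropyl member) and -0.2 kcal/mol (the (methoxycarbonyl)methyl member); the gap, the (methoxycarbonyl)methyl member's barrier less the cyclopropyl member's, goes from +1.9 kcal/mol to +1.8 kcal/mol: a move of 0.1 kcal/mol.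

Taking the counted pairs of the class together, 155 pairs of 129 reactions, the median size of a barrier's move is 0.6 kcal/mol, that of a gap's move 0.5 kcal/mol; 1.0 kcal/mol or less is the move of eight gaps in ten; 65 of the pairs have a gap that is called in electronic energy: in free energy the order is kept in 55 of these, turned round in none and too close to call in 10; this pair is one of those counted.

Should a further pair of this class come up, the gap in electronic energy carries over to free energy as it is, within 1.0 kcal/mol in eight cases of ten; against a gap's 0.5 kcal/mol, a barrier's own median move is 0.6 kcal/mol: more, but not twice as much; how true the harmonic treatment is lies outside these numbers.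

The gap of this pair moves by 0.1 kcal/mol, which lies within the 1.0 kcal/mol that covers eight cases of ten; the order of the two holds, with the cyclopropyl member the lower in electronic energy as in free energy.

How often such an estimate holds was counted on some computed cases of the class; for further cases it may hold less often.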